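`COC(=O)[C:4](C(C)=O)=[N+:8]=[N-:3].COC(=O)C[C:7]#[CH:2]`

Five atoms make up the ring in which the bonds change: C4, N8 and N3 from one molecule, C2 and C7 from the other. The reaction as drawn is `COC(=O)[C:4](C(C)=O)=[N+:8]=[N-:3].COC(=O)C[C:7]#[CH:2]>>COC(=O)C[C:7]1=[CH:2][C@@:4](C(C)=O)(C(=O)OC)[N:8]=[N:3]1`. The step drawn here, read from left to right, is a 1,3-dipolar cycloaddition of a diazo compound to an alkyne. In the structures, partner A is `COC(=O)[C:4](=[N+:8]=[N-:3])C(C)=O`, which bears N3, C4 and N8, and partner B is `[CH:2]#[C:7]CC(=O)OC`, which bears C2 and C7.

In partner A, C4 carries a methyl ester group and an acetyl group and is drawn with a double bond to N8, and N8 stands between C4 and the terminal nitrogen N3. In partner B, C2 is the alkyne end with its hydrogen, while C7 carries a methylene group that leads to a second methyl ester group. Two bonds form: C4-C2 and N3-C7. C4-N8 drops to a single bond. C2-C7 is drawn triple in partner B and double in the product, where it lies in the new ring beside the nitrogen-nitrogen double bond. C4 ends up joined to four non-hydrogen neighbours: both carbonyl carbons, N8 and C2.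

Do the two new bonds arise in a single stage, and how far has each come at the saddle point? As the calculation traces the path, along the path the bonds change in one stage. The saddle point has 2.18 Å for C4-C2 and 2.14 Å for N3-C7 at the transition state. The product end of the path has a C4-C2 distance of 1.49 Å at the product end of the path and an N3-C7 distance of 1.43 Å. For the electronic picture, bond orders are Wiberg bond orders in the IAO basis, at B3LYP-D3(BJ)/def2-SVP. Here C4-C2 has made 32% of its change in bond order at the transition state, and N3-C7 has made 31% of its change in bond order. The bond order of C4-C2 at the transition state, 0.33, and that of N3-C7, 0.34, are about the same. Among the bonds already present, the saddle point carries a bond order of 1.17 for C4-N8 at the transition state, a bond order of 2.46 for C2-C7 and a bond order of 2.30 for N8-N3. The optimised structure has a single imaginary frequency of 487i cm-1, and of the stretching of the two forming bonds in the imaginary mode, C4-C2 makes up 52%. Where between reactants and product does this structure lie? The saddle point is early.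

How high is the climb to it? What follows is free energy (low modes after Grimme, 1 M) at ωB97M-V/def2-TZVP on geometries from B3LYP-D3(BJ)/def2-SVP in the gas phase, with each barrier counted from the complex of the two partners, wherever nothing else is named. The calculation puts the step at a 31.0 kcal/mol barrier above the complex of the two partners, in free energy (low modes after Grimme, 1 M) at ωB97M-V/def2-TZVP//B3LYP-D3(BJ)/def2-SVP in the gas phase.

Which pairing of frontier orbitals lies closer in energy? The gap from the HOMO of partner A to the LUMO of partner B at B3LYP-D3(BJ)/def2-SVP, 7.2 eV, is larger than the gap from the HOMO of partner B to the LUMO of partner A at B3LYP-D3(BJ)/def2-SVP, 5.0 eV. What does it cost to bend each partner into shape? The electronic distortion energy of partner B at B3LYP-D3(BJ)/def2-SVP in the gas phase, 11.7 kcal/mol, is smaller than that of partner A, 26.6 kcal/mol. In the full balance, the 26.6 kcal/mol of electronic energy to distort partner A, the 11.7 kcal/mol of electronic energy to distort partner B and the electronic interaction energy of -21.6 kcal/mol between them add up to the barrier of 16.7 kcal/mol in electronic energy above the separated molecules at B3LYP-D3(BJ)/def2-SVP in the gas phase.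

Where does the step end? The five-membered ring closes with a -28.9 kcal/mol reaction energy between the minima at the two ends of the path, in free energy (low modes after Grimme, 1 M) at ωB97M-V/def2-TZVP//B3LYP-D3(BJ)/def2-SVP in the gas phase.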